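The bonds to make and break stand in the labels of `C[CH:9]=[O:5].CC(N)[CH:3](N)[OH:8]>>C[CH2:9][OH:5].CC(N)[C:3](N)=[O:8]`: C9-H3 and O5-H8 form, while C3-H3 and O8-H8 break. A carbon-hydrogen bond forms, a hydrogen-oxygen bond forms, a carbon-hydrogen bond breaks, a hydrogen-oxygen bond breaks, a carbon-oxygen single bond becomes a double bond and a carbon-oxygen double bond becomes a single bond: this step and the other members of its class, steps that start from two molecules, taken from a public data set and computed anew, share this pattern of bonds. Of a structure only the changing bonds, and which of them have an atom in common, decide on membership; 9 non-hydrogen atoms is the largest member's size. One molecule is ethanal, with C9 as its carbonyl carbon, carrying a methyl group and one hydrogen, and O5 as its carbonyl oxygen. The other is a three-carbon amino alcohol. Its C3 carries four groups: the hydroxyl oxygen O8 with its hydrogen H8, an amino group, the hydrogen H3, and a neighbouring carbon that bears a second amino group and the terminal methyl group. At the saddle point the reacting atoms C9, O5, H8, O8, C3 and H3 form a ring of six atoms. C9-O5 drops to a single bond, which leaves ethanol, with C9 as a carbon bearing two hydrogens and O5 as a hydroxyl oxygen. C3-O8 rises to a double bond, which leaves alaninamide, with C3 as its amide carbon. Counted as a redox change, the aldehyde is reduced and C3 is oxidised. Electronic energies in the gas phase, barriers from the separated molecules; both levels on geometries from B3LYP-D3(BJ)/def2-SVP. The barrier of this step: 24.7 kcal/mol at M06-2X/def2-TZVP; 26.1 kcal/mol at ωB97M-V/def2-TZVP; the move, +1.4 kcal/mol. Among the 30 steps of its class computed alike the median move is +1.1 kcal/mol; between +0.3 kcal/mol and +1.7 kcal/mol lie eight of ten: this step lies inside that span. For a next step computed alike expect the barrier at ωB97M-V/def2-TZVP within 0.8 kcal/mol of its barrier at M06-2X/def2-TZVP plus the class's median: in the class itself that held for eight of ten or more of the steps. With nothing added this step's barriers at M06-2X/def2-TZVP and at ωB97M-V/def2-TZVP lie 1.4 kcal/mol apart; the sum with the median, 25.8 kcal/mol, is 0.3 kcal/mol off, within the allowance. This step is one of the 30 steps counted.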